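`C[C:5](C)=[C:1](O)/[CH:4]=[CH:3]\C`

Four carbon atoms, C5, C1, C4 and C3, make up the ring in which the bonds change at the saddle point. The starting material is `C[C:5](C)=[C:1](O)/[CH:4]=[CH:3]\C`, an open chain with a hydroxyl group on C1, two methyl groups on C5 and one methyl group on C3. The product is `C[C:5]1(C)[C:1](O)=[CH:4][CH:3]1C`. Reading the two drawings side by side tells what has to happen. C5 and C3 are the two ends of the chain of reacting atoms, and they are not bonded in the starting material. C5-C3 forms, and that one new bond closes the chain into a cyclobutene. The other three bonds stay in place and change their order. C1-C5 drops to a single bond. C1-C4 rises to a double bond. C4-C3 drops to a single bond. So the two double bonds of the chain give way to one double bond in the middle, between the carbon that carries the hydroxyl group and its neighbour C4, and no bond breaks.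

The saddle point and the minima on both sides of it were optimised at B3LYP-D3(BJ)/def2-SVP in the gas phase. The other levels are single points on those same structures.

For somebody who wants to use such a number, two questions are open. How high is the barrier for closing this ring? And how far does the answer depend on the level at which the energy is taken?

A word on conventions comes before any energy: what follows is electronic energy at B3LYP-D3(BJ)/def2-SVP in the gas phase wherever nothing else is named, with each barrier counted from the minimum at the reactant end of the path.

The shift comes before the barriers themselves. In the calculation, set against B3LYP-D3(BJ)/def2-SVP, M06-2X/def2-TZVP//B3LYP-D3(BJ)/def2-SVP raises the barrier, counted from the minimum at the reactant end of the path, by 3.4 kcal/mol, both in electronic energy in the gas phase.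

Now the barriers, level by level. For the closure of C5-C3, the barrier in electronic energy above the minimum at the reactant end of the path in the gas phase, always with the saddle point and the minima on both sides as optimised at B3LYP-D3(BJ)/def2-SVP, comes to 45.9 kcal/mol at B3LYP-D3(BJ)/def2-SVP, 46.9 kcal/mol at B3LYP/def2-SVP and 49.3 kcal/mol at M06-2X/def2-TZVP.

What does the ring closure cost or give back once the product is reached? At the geometry's own level the calculation finds a reaction energy in electronic energy between the minima at the two ends of the path at B3LYP-D3(BJ)/def2-SVP in the gas phase that comes to 7.6 kcal/mol. Next comes a reaction energy in electronic energy between the minima at the two ends of the path at B3LYP/def2-SVP//B3LYP-D3(BJ)/def2-SVP in the gas phase that comes to 7.9 kcal/mol. The third level gives a reaction energy in electronic energy between the minima at the two ends of the path at M06-2X/def2-TZVP//B3LYP-D3(BJ)/def2-SVP in the gas phase that comes to 6.8 kcal/mol.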